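Start with what is on the page and nothing else: `C1CC[S:3]C1.C1C[CH:4]([Cl:9])C1>>C1CC[S+:3]([CH:4]2CCC2)C1.[Cl-:9]`. The sulfide is a five-membered ring of four carbons and one sulfur. The chloride is a four-membered carbon ring with one chlorine on it. S3 has a methylene group on each side. C4 carries Cl9 and one hydrogen, and two methylene groups flank it too. The step drawn here, read from left to right, is a bimolecular alkylation of a sulfide by an alkyl halide to a sulfonium salt. The S3-C4 bond forms and the C4-Cl9 bond breaks. Two neutral molecules enter; a cation and a chloride anion leave.

What can the structures alone say about the height of the climb? The forecaster pictured S3 attacking C4 from the side opposite Cl9. It reasoned that C4 would flatten in the transition state, and that this flattening would fight the compressed angle of the small ring. The barrier should then lie above that of an ordinary open-chain secondary chloride. It assumed that even such a chloride would be demanding for a neutral sulfur nucleophile.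

And the far side of the step? The forecaster argued that a carbon-chlorine bond would give way to a dative sulfur-carbon bond in a cation. It thought that S3 would form no especially strong bond to carbon. It expected the surrounding medium to stabilise the separated ions. It judged that the chloride anion would be only moderately well solvated, and that the sulfonium would be no strongly stabilised cation. The products should therefore lie above the separated reactants in electronic energy.

A number needs a named zero. Barriers are counted from the separated molecules; unless something else is named they are given in electronic energy, in a conductor-like polarizable continuum model of acetonitrile, at ωB97M-V/def2-TZVP//B3LYP-D3(BJ)/ma-def2-SVP (with p functions on hydrogen); the geometries were optimised in that medium too. Now the height itself: the calculation finds a barrier in electronic energy above the separated molecules at ωB97M-V/def2-TZVP//B3LYP-D3(BJ)/ma-def2-SVP (with p functions on hydrogen) in a conductor-like polarizable continuum model of acetonitrile that comes to 24.9 kcal/mol. The blind forecast of 30.0 kcal/mol for the barrier in electronic energy above the separated molecules at ωB97M-V/def2-TZVP//B3LYP-D3(BJ)/ma-def2-SVP (with p functions on hydrogen) in a conductor-like polarizable continuum model of acetonitrile came out 5.1 kcal/mol too high.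

Is that the whole answer, or only one kind of barrier? Zero-point motion is the next thing to ask about, and with it the computed figure is a barrier in electronic energy with zero-point energy above the separated molecules at ωB97M-V/def2-TZVP//B3LYP-D3(BJ)/ma-def2-SVP (with p functions on hydrogen) in a conductor-like polarizable continuum model of acetonitrile that comes to 24.4 kcal/mol. Next stands a barrier in enthalpy above the separated molecules at ωB97M-V/def2-TZVP//B3LYP-D3(BJ)/ma-def2-SVP (with p functions on hydrogen) in a conductor-like polarizable continuum model of acetonitrile that comes to 24.7 kcal/mol. What happens once free energy is the measure? The calculation arrives at a barrier in free energy (harmonic, 1 atm) above the separated molecules at ωB97M-V/def2-TZVP//B3LYP-D3(BJ)/ma-def2-SVP (with p functions on hydrogen) in a conductor-like polarizable continuum model of acetonitrile that comes to 35.1 kcal/mol. How much hangs on the low modes? Their treatment yields a barrier in free energy (low modes after Grimme, 1 atm) above the separated molecules at ωB97M-V/def2-TZVP//B3LYP-D3(BJ)/ma-def2-SVP (with p functions on hydrogen) in a conductor-like polarizable continuum model of acetonitrile that comes to 36.1 kcal/mol.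

One choice is still open. A standard state says at which reference concentration or pressure each dissolved molecule is counted when a free energy is quoted. At the other reference, the harmonic treatment has a barrier in free energy (harmonic, 1 M) above the separated molecules at ωB97M-V/def2-TZVP//B3LYP-D3(BJ)/ma-def2-SVP (with p functions on hydrogen) in a conductor-like polarizable continuum model of acetonitrile that comes to 33.2 kcal/mol. The low modes after Grimme then bring a barrier in free energy (low modes after Grimme, 1 M) above the separated molecules at ωB97M-V/def2-TZVP//B3LYP-D3(BJ)/ma-def2-SVP (with p functions on hydrogen) in a conductor-like polarizable continuum model of acetonitrile that comes to 34.2 kcal/mol.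

What if the method for the energy is swapped while the structures stay? With the saddle point and the minima on both sides kept as optimised at B3LYP-D3(BJ)/ma-def2-SVP (with p functions on hydrogen), the barrier in electronic energy above the separated molecules in a conductor-like polarizable continuum model of acetonitrile comes to 15.6 kcal/mol at B3LYP-D3(BJ)/ma-def2-SVP (with p functions on hydrogen), 18.9 kcal/mol at B3LYP-D3(BJ)/def2-TZVP, 25.6 kcal/mol at ωB97X-D/def2-TZVP and 24.9 kcal/mol at ωB97M-V/def2-TZVP.

Where does the step lead? The calculation reports a reaction energy of -3.5 kcal/mol in electronic energy between the minima at the two ends of the path at ωB97M-V/def2-TZVP//B3LYP-D3(BJ)/ma-def2-SVP (with p functions on hydrogen) in a conductor-like polarizable continuum model of acetonitrile. The geometry's own method has a reaction energy of -7.7 kcal/mol in electronic energy between the minima at the two ends of the path at B3LYP-D3(BJ)/ma-def2-SVP (with p functions on hydrogen) in a conductor-like polarizable continuum model of acetonitrile. The two sides also show a reaction energy of -1.1 kcal/mol in electronic energy between the separate, relaxed molecules of the two sides at ωB97M-V/def2-TZVP//B3LYP-D3(BJ)/ma-def2-SVP (with p functions on hydrogen) in a conductor-like polarizable continuum model of acetonitrile. The blind forecast of 8.0 kcal/mol for the reaction energy in electronic energy between the separate, relaxed molecules of the two sides at ωB97M-V/def2-TZVP//B3LYP-D3(BJ)/ma-def2-SVP (with p functions on hydrogen) in a conductor-like polarizable continuum model of acetonitrile came out 9.1 kcal/mol too high.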